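Let us write down the bonds to be made and broken, with the step on the board: `CC(C)(C)[C:4]#[N+:9][N-:1][C:8](C)=[O:2]>>CC(C)(C)[c:4]1[o:2][c:8](C)[n:1][n:9]1`. One bond forms, C4-O2, and no bond breaks as drawn. Follow the chain in the reactant: C4 carries the tert-butyl group and is triply bonded to N9, N9 is bonded to N1, N1 to C8, and C8 carries the methyl group and a double bond to O2. The chain runs C4, N9, N1, C8, O2, so joining its two ends closes a ring of five atoms. Writing the ring with localised bonds, C8-O2 drops to a single bond and N1-C8 rises to a double bond, while C4-N9, drawn triple on the left, stands as a double bond on the right. The formal plus on N9 and the formal minus on N1 are both gone in the product. As drawn, from left to right, this step is a ring closure of an N-acyl nitrile imine to a 1,3,4-oxadiazole.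

The saddle point and the minima on both sides are optimised at B3LYP-D3(BJ)/def2-SVP in the gas phase, and every other level we discuss is a single point on those structures. So we have three questions for the board. How high is the saddle point at the level of the optimisation? What does each other level give on the same structures? And how far does each of those numbers stand from the first one?

To fix our terms, unless something else is named, an energy here is an electronic energy at B3LYP-D3(BJ)/def2-SVP in the gas phase, and a barrier is counted from the minimum at the reactant end of the path. For our saddle point, the calculation gives a barrier of 4.9 kcal/mol in electronic energy above the minimum at the reactant end of the path at B3LYP-D3(BJ)/def2-SVP in the gas phase. We keep the structures as they are and write down a barrier of 4.4 kcal/mol in electronic energy above the minimum at the reactant end of the path at B3LYP/6-31G(d)//B3LYP-D3(BJ)/def2-SVP in the gas phase. Beside it goes a barrier of 3.2 kcal/mol in electronic energy above the minimum at the reactant end of the path at B3LYP-D3(BJ)/6-31G(d)//B3LYP-D3(BJ)/def2-SVP in the gas phase. Then we turn to another functional and another basis set, with a barrier of 3.4 kcal/mol in electronic energy above the minimum at the reactant end of the path at ωB97M-V/def2-TZVP//B3LYP-D3(BJ)/def2-SVP in the gas phase. The last entry in this column is a barrier of 5.3 kcal/mol in electronic energy above the minimum at the reactant end of the path at ωB97X-D/def2-SVP//B3LYP-D3(BJ)/def2-SVP in the gas phase.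

Now the two ends of the path, taken in the same sequence. We start with a reaction energy of -33.3 kcal/mol in electronic energy between the minima at the two ends of the path at B3LYP-D3(BJ)/def2-SVP in the gas phase. The next entry is a reaction energy of -34.9 kcal/mol in electronic energy between the minima at the two ends of the path at B3LYP/6-31G(d)//B3LYP-D3(BJ)/def2-SVP in the gas phase. After that we write a reaction energy of -36.1 kcal/mol in electronic energy between the minima at the two ends of the path at B3LYP-D3(BJ)/6-31G(d)//B3LYP-D3(BJ)/def2-SVP in the gas phase. The column continues with a reaction energy of -40.8 kcal/mol in electronic energy between the minima at the two ends of the path at ωB97M-V/def2-TZVP//B3LYP-D3(BJ)/def2-SVP in the gas phase. It closes with a reaction energy of -38.6 kcal/mol in electronic energy between the minima at the two ends of the path at ωB97X-D/def2-SVP//B3LYP-D3(BJ)/def2-SVP in the gas phase.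

That leaves our third question, so we return to the barriers and set each single point against the level of the optimisation. Taking the entries in their sequence, in electronic energy in the gas phase, the change from B3LYP-D3(BJ)/def2-SVP to B3LYP/6-31G(d)//B3LYP-D3(BJ)/def2-SVP moves the barrier, counted from the minimum at the reactant end of the path, by 0.5 kcal/mol, which counts as about the same. For the next entry, in electronic energy in the gas phase, the change from B3LYP-D3(BJ)/def2-SVP to B3LYP-D3(BJ)/6-31G(d)//B3LYP-D3(BJ)/def2-SVP lowers the barrier, counted from the minimum at the reactant end of the path, by 1.8 kcal/mol. Turning to the third, in electronic energy in the gas phase, the change from B3LYP-D3(BJ)/def2-SVP to ωB97M-V/def2-TZVP//B3LYP-D3(BJ)/def2-SVP lowers the barrier, counted from the minimum at the reactant end of the path, by 1.5 kcal/mol. And for the last entry on the board, in electronic energy in the gas phase, the change from B3LYP-D3(BJ)/def2-SVP to ωB97X-D/def2-SVP//B3LYP-D3(BJ)/def2-SVP moves the barrier, counted from the minimum at the reactant end of the path, by 0.4 kcal/mol, which counts as about the same.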